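`c1cc(-c2ccncc2)c[c:4]([N+:9]#[C-:1])c1`

C4-C1 forms and C4-N9 breaks: these are the two bonds that change in `c1cc(-c2ccncc2)c[c:4]([N+:9]#[C-:1])c1>>c1cc(-c2ccncc2)c[c:4]([C:1]#[N:9])c1`.

What is the starting structure? The reactant, `[C-:1]#[N+:9][c:4]1cccc(-c2ccncc2)c1`, is an aryl isocyanide. Its benzene ring carries two groups in a meta relation: the isocyano group and a pyridine ring, joined through the carbon para to the pyridine nitrogen. The ring carbon C4 bears the isocyano group through N9, and N9 is triply bonded to the terminal carbon C1. As drawn, N9 has a formal positive charge and C1 a formal negative charge, so the group is neutral overall.

What does the product look like? The product, `[N:9]#[C:1][c:4]1cccc(-c2ccncc2)c1`, is the isomeric nitrile, and the cyano group stands on the same ring position. Its two atoms appear in the opposite order: C4 now bears C1, and N9 is the terminal atom. Neither atom has a formal charge in this drawing.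

What has to travel? One molecule goes in and one comes out, and no atom enters or leaves. Reading across the arrow, C4 trades N9 for C1 as its partner. C1 and N9 are triply bonded to each other on both sides of the arrow.

What happens to the rest of the molecule? Both rings are six-membered in reactant and product alike, and no bond inside them changes. The link between the two rings also appears on both sides of the arrow.

How high is the barrier to this exchange of partners at C4?

Each number in a solvent rests on single points at the gas-phase geometries, in electronic energy at B3LYP-D3(BJ)/def2-SVP, and is set against the gas phase; the barrier is counted from the minimum at the reactant end of the path; up to 0.5 kcal/mol counts as about the same.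

The calculation finds a barrier of 42.2 kcal/mol in the gas phase.

With the conductor-like model, acetonitrile raises the barrier by 0.3 kcal/mol; toluene raises it by 0.2 kcal/mol: both count as about the same as in the gas phase.

With SMD, acetonitrile lowers the barrier by 0.5 kcal/mol; toluene lowers it by 0.3 kcal/mol: both count as about the same as in the gas phase.

The two continuum models part most for acetonitrile: SMD gives a barrier 0.8 kcal/mol lower than the conductor-like model.

Charges are IAO charges.

The labelled atoms, as drawn, are the ring carbon C4 and the isocyano atoms N9 and C1; at them C4-C1 forms and C4-N9 breaks.

Signs aside, the labelled atoms bear about as much charge at the transition state as at the reactant end of the path: within 0.10 e.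

Of every 100 of the 8,461 steps computed alike whose labelled atoms bear about as much charge, signs aside, at the transition state, within 0.10 e, acetonitrile in the conductor-like model lowers the barrier in 54, leaves it about the same in 33 and raises it in 13: this step is one of the 33 with about the same barrier; in SMD acetonitrile leaves this step's barrier about the same.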